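`CO[B:9](OC)[C:6](C)(C)[C:7](C(F)(F)F)=[O:1]`

Boron B9 carries two methoxy groups and is bonded to C6. C6 also carries two methyl groups and stands next to the carbonyl carbon C7. C7 bears the trifluoromethyl group and is double-bonded to O1.

The step as drawn is `CO[B:9](OC)[C:6](C)(C)[C:7](C(F)(F)F)=[O:1]>>CO[B:9](OC)[O:1][C:7](C(F)(F)F)=[C:6](C)C`. As drawn, from left to right, this step is a 1,3-shift of boron from carbon to oxygen in an alpha-boryl ketone. The drawing fixes the changes. B9-O1 forms and B9-C6 breaks. C7-O1 drops to a single bond, and C6-C7 rises to a double bond.

What barrier would one expect from these structures? The forecaster pictured the electrons of B9-C6 flowing toward C7. The lone pair of O1 was expected to reach for the empty boron orbital. The trifluoromethyl group was expected to make C7 strongly electrophilic and so welcome those electrons. The forecaster argued that the two methyl groups on C6 would stabilize the developing double bond. The methoxy groups were thought to work against the step because they would donate into the empty orbital and make boron a weaker Lewis acid.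

And what should the step release? The forecaster reasoned that exchanging a carbon-boron bond for a much stronger oxygen-boron bond would dominate the balance. Trading the carbon-oxygen pi bond for a carbon-carbon pi bond should offset this only in part. The trifluoromethyl group was expected to destabilize that new pi bond somewhat. The forecaster concluded that the step would be clearly downhill.

How high is the saddle point? For all that comes next, energies are given in electronic energy at ωB97M-V/def2-TZVP//B3LYP-D3(BJ)/def2-SVP in the gas phase and a barrier is counted from the reactant at its lowest located minimum, unless something else is named. The step has a 32.1 kcal/mol barrier in electronic energy above the reactant at its lowest located minimum at ωB97M-V/def2-TZVP//B3LYP-D3(BJ)/def2-SVP in the gas phase. The blind forecast of 22.0 kcal/mol for the barrier in electronic energy above the reactant at its lowest located minimum at ωB97M-V/def2-TZVP//B3LYP-D3(BJ)/def2-SVP in the gas phase turned out 10.1 kcal/mol too low.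

Does the count have another starting point? The path itself begins from a minimum of its own. That start yields a 30.0 kcal/mol barrier in electronic energy above the minimum at the reactant end of the path at ωB97M-V/def2-TZVP//B3LYP-D3(BJ)/def2-SVP in the gas phase.

What does the choice of level do? On the geometries optimised at B3LYP-D3(BJ)/def2-SVP, the saddle point's and those of the minima on both sides, the barrier in electronic energy above the reactant at its lowest located minimum in the gas phase comes to 33.0 kcal/mol at B3LYP-D3(BJ)/def2-SVP, 33.6 kcal/mol at B3LYP-D3(BJ)/def2-TZVP, 34.1 kcal/mol at M06-2X/6-311+G(d,p), 30.3 kcal/mol at PBE0-D3(BJ)/def2-TZVP and 32.1 kcal/mol at ωB97M-V/def2-TZVP. The level of the geometries serves as the reference for three comparisons. In the one that keeps the functional, going from B3LYP-D3(BJ)/def2-SVP to B3LYP-D3(BJ)/def2-TZVP//B3LYP-D3(BJ)/def2-SVP, in electronic energy in the gas phase, moves the barrier, counted from the reactant at its lowest located minimum, by 0.6 kcal/mol: the two values count as about the same. In the next comparison, going from B3LYP-D3(BJ)/def2-SVP to M06-2X/6-311+G(d,p)//B3LYP-D3(BJ)/def2-SVP, in electronic energy in the gas phase, raises the barrier, counted from the reactant at its lowest located minimum, by 1.1 kcal/mol. In the last, going from B3LYP-D3(BJ)/def2-SVP to PBE0-D3(BJ)/def2-TZVP//B3LYP-D3(BJ)/def2-SVP, in electronic energy in the gas phase, lowers the barrier, counted from the reactant at its lowest located minimum, by 2.7 kcal/mol.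

Where does the step lead? The product has B9 on O1 and a double bond between C6 and C7. The step ends at a -19.8 kcal/mol reaction energy in electronic energy between the reactant and the product, each at its lowest located minimum at ωB97M-V/def2-TZVP//B3LYP-D3(BJ)/def2-SVP in the gas phase. The blind forecast of -20.0 kcal/mol for the reaction energy in electronic energy between the reactant and the product, each at its lowest located minimum at ωB97M-V/def2-TZVP//B3LYP-D3(BJ)/def2-SVP in the gas phase turned out 0.2 kcal/mol too low, which counts as a hit. The path has a -17.8 kcal/mol reaction energy in electronic energy between the minima at the two ends of the path at ωB97M-V/def2-TZVP//B3LYP-D3(BJ)/def2-SVP in the gas phase. The geometry's own level gives a -19.4 kcal/mol reaction energy in electronic energy between the minima at the two ends of the path at B3LYP-D3(BJ)/def2-SVP in the gas phase.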